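In `CCC[C@@H:9]([C:2]#[C:6]C)[O:1][S:5]C`, C9 carries a propyl chain and one hydrogen, and it is bonded to O1 and to the alkyne carbon C2. The other alkyne carbon, C6, carries a methyl group. O1 is bonded to S5, and S5 carries a methyl group of its own. The product as drawn is `CCC[CH:9]=[C:2]=[C:6](C)[S@@:5](C)=[O:1]`.

Comparing the two drawings, C6-S5 forms and C9-O1 breaks. C2-C9 rises to a double bond, and O1-S5 rises to a double bond as well. C6-C2 is drawn triple on the left and double on the right. At the transition state the reacting atoms form a ring of five atoms. The step drawn here, read from left to right, is a [2,3]-sigmatropic rearrangement of a propargylic sulfenate to an allenyl sulfoxide.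

Two matters are open. How high does this saddle point stand, and which of its numbers deserves the name of barrier?

Start with the height. Here the level is ωB97M-V/def2-TZVP//B3LYP-D3(BJ)/def2-SVP in the gas phase, energies are told in electronic energy and a barrier is measured from the reactant at its lowest located minimum, save where something else is named. In these terms the step has a barrier that comes to 24.1 kcal/mol above the reactant at its lowest located minimum, in electronic energy at ωB97M-V/def2-TZVP//B3LYP-D3(BJ)/def2-SVP in the gas phase.

What becomes of that number once zero-point energy is included? The step then has a barrier that comes to 22.9 kcal/mol above the reactant at its lowest located minimum, in electronic energy with zero-point energy at ωB97M-V/def2-TZVP//B3LYP-D3(BJ)/def2-SVP in the gas phase.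

And for enthalpy and free energy? Enthalpy gives a barrier that comes to 22.4 kcal/mol above the reactant at its lowest located minimum, in enthalpy at ωB97M-V/def2-TZVP//B3LYP-D3(BJ)/def2-SVP in the gas phase. The harmonic treatment of free energy gives a barrier that comes to 24.7 kcal/mol above the reactant at its lowest located minimum, in free energy (harmonic, 1 atm) at ωB97M-V/def2-TZVP//B3LYP-D3(BJ)/def2-SVP in the gas phase.

What if the soft vibrations are handled differently? The treatment of low modes after Grimme gives each vibration an entropy between that of a harmonic oscillator and that of a free rotor, nearer the rotor the softer the vibration, while zero-point energy and enthalpy stay harmonic. Treated this way, the step has a barrier that comes to 23.7 kcal/mol above the reactant at its lowest located minimum, in free energy (low modes after Grimme, 1 atm) at ωB97M-V/def2-TZVP//B3LYP-D3(BJ)/def2-SVP in the gas phase.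

What does the standard state do? On the molar scale, the harmonic treatment gives a barrier that comes to 24.7 kcal/mol above the reactant at its lowest located minimum, in free energy (harmonic, 1 M) at ωB97M-V/def2-TZVP//B3LYP-D3(BJ)/def2-SVP in the gas phase, and the treatment of low modes gives a barrier that comes to 23.7 kcal/mol above the reactant at its lowest located minimum, in free energy (low modes after Grimme, 1 M) at ωB97M-V/def2-TZVP//B3LYP-D3(BJ)/def2-SVP in the gas phase.

From where else can the count begin? Back in electronic energy, a second starting point lies on the path itself, and from there the step has a barrier that comes to 22.2 kcal/mol above the minimum at the reactant end of the path, in electronic energy at ωB97M-V/def2-TZVP//B3LYP-D3(BJ)/def2-SVP in the gas phase.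

Where does the step lead?

The calculation finds a reaction energy of -1.2 kcal/mol between the minima at the two ends of the path, in electronic energy at ωB97M-V/def2-TZVP//B3LYP-D3(BJ)/def2-SVP in the gas phase.

The geometry level gives a reaction energy of 7.8 kcal/mol between the minima at the two ends of the path, in electronic energy at B3LYP-D3(BJ)/def2-SVP in the gas phase.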